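Which bonds does `[H]/N=[C:4](/C)[CH2:6][CH2:1][O:8][CH3:9]` give up when it releases ethene, and how high is the barrier for each way of doing it?

The reactant carries an imine carbon, C4, bonded to a methyl group and to the methylene C6. C6 is bonded to the methylene C1, C1 to the ether oxygen O8, and O8 to a methyl group. Ethene is made of C1 and C6, so both bonds that hold this two-carbon unit in the chain must break. These are C6-C4 and C1-O8, and they break in both channels. The fork lies in what then fills the open valence at C4.

Channel 2 is written `[H]/N=[C:4](/C)[CH2:6][CH2:1][O:8][CH3:9]>>[CH2:1]=[CH2:6].[O:8]=[CH2:9].[H]/N=[CH:4]/C`. Here the methyl carbon on oxygen, C9, gives up a hydrogen atom: C9-H9 breaks and C4-H9 forms. The bond C9-O8 rises to a double bond, which makes formaldehyde, and C6-C1 rises to a double bond, which makes ethene. Three molecules stand on the product side: `[CH2:1]=[CH2:6]`, `[CH2:9]=[O:8]` and `[H]/N=[CH:4]/C`. The reacting atoms H9, C9, O8, C1, C6 and C4 form a ring of six atoms at the transition state.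

Channel 1 is written `[H]/N=[C:4](/C)[CH2:6][CH2:1][O:8]C>>[CH2:1]=[CH2:6].[H]/N=[C:4](/C)[O:8]C`. Here the methoxy group stays whole, and C4-O8 forms. The bond C1-C6 rises to a double bond. Two molecules stand on the product side: ethene and the imidate `[H]/N=[C:4](/C)[O:8]C`. The reacting atoms C4, C6, C1 and O8 form a ring of four atoms at the transition state.

Three questions are open. How far have the changing bonds come at each saddle point? How evenly do they share the change? How high is each barrier?

A word on the quantities used for the bonds: the charges are IAO charges and the bond orders are of Wiberg's kind, in the IAO basis, at B3LYP-D3(BJ)/def2-SVP on the data set's geometries. In the six-membered ring, the four forming and breaking bonds have made 54% of their change in bond order on average at the transition state of channel 2. In the four-membered ring, the three forming and breaking bonds have made 55% of their change in bond order on average at the transition state of channel 1. On the position of the two saddle points, the transition state is central in both channels. Within channel 1 the two bonds at C4 can be set side by side: C6-C4 and C4-O8 are about equally far along at the transition state of channel 1. On the evenness of the change, the synchronicity at the transition state of channel 1, 0.97, and that at the transition state of channel 2, 0.95, are about the same.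

How is the charge spread over the atoms that both rings share? The saddle point of the hydrogen transfer shows C4 with a charge of 0.17 e at the transition state of channel 2, C6 with a charge of -0.34 e and O8 with a charge of -0.43 e. The saddle point of the methoxy transfer shows C4 with a charge of 0.33 e at the transition state of channel 1, C6 with a charge of -0.39 e and O8 with a charge of -0.41 e.

Now the energies, for which a convention is needed: the level is B3LYP-D3/TZVP in the gas phase and the energies are given in electronic energy, unless something else is named; a barrier is counted from the reactant as the data set optimised it on its own. The energies are the RGD1 data set's own, at B3LYP-D3/TZVP; the set assigned each saddle point to its reaction with a trained classifier and reports no path followed from any of them at a DFT level; bond orders and charges are ours, at B3LYP-D3(BJ)/def2-SVP on the data set's geometries. What does each product side come to? For the two sets of products, the reaction energy in electronic energy at B3LYP-D3/TZVP in the gas phase (between the molecules of the two sides, each as the data set optimised it on its own) on channel 1, 12.1 kcal/mol, is lower than that on channel 2, 35.6 kcal/mol. What remains is the height of the two saddle points, and the computed values say that going from channel 1 to channel 2 raises the barrier in electronic energy at B3LYP-D3/TZVP in the gas phase (above the reactant as the data set optimised it on its own) by 10.8 kcal/mol, from 74.3 kcal/mol to 85.1 kcal/mol. As the verdict on the fork, channel 1 has the lower barrier of the two channels told here.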